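How far does the barrier of this step depend on the kind of calculation, and what do I allow for on the next one like it?

Start with what is drawn, a methyl group on a ring nitrogen that is bonded to a second ring nitrogen: `c1c[n:8]([CH3:6])[n:1]n1>>c1c[n:8][n:1]([CH3:6])n1`. A class means here the same pattern of bonds that form, break or change their order, between the same elements; its members are steps of two public data sets, computed anew.

Let us go through the reactant patiently. It is a methyl triazole, and its ring has five atoms: three nitrogens in an unbroken row and two carbons, each carbon bearing one hydrogen. The methyl carbon, C6, carries three hydrogens and is bonded to N8, a nitrogen at one end of the row. Besides the methyl group, N8 has two neighbours, both in the ring: a carbon bearing one hydrogen, and N1. N1 is the middle nitrogen of the row. Its neighbours are N8 and the unlabelled nitrogen at the other end, and it bears no substituent. No formal charge is drawn on any atom, on either side of the reaction.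

Now compare the two sides. Both have the same atoms, so reactant and product are isomers. Two bonds change in this step: C6-N8 breaks and C6-N1 forms. The two nitrogens involved are direct neighbours in the ring, and the three hydrogens on C6 and the two on the ring carbons stay where they are. What is new in the product is the bond from C6 to N1: the middle nitrogen of the row now bears the methyl group, and N8 keeps just its two ring neighbours.

Geometries from B3LYP-D3(BJ)/def2-SVP; on them electronic energies in the gas phase, barriers from the minimum at the reactant end of the path. This step's barrier reads 65.7 kcal/mol at M06-2X/def2-TZVP and 64.9 kcal/mol at ωB97M-V/def2-TZVP, a move by -0.8 kcal/mol. The class's own record, 59 steps computed alike: a median move of -0.1 kcal/mol, eight of ten from -1.8 kcal/mol to +0.6 kcal/mol: this step lies inside that span. A small median move, -0.1 kcal/mol: what counts on a next step of this class computed alike is the allowance, 1.7 kcal/mol around the barrier at M06-2X/def2-TZVP with the median added: it held in eight of ten or more of these steps. For this step too the sum came within the allowance: 65.6 kcal/mol, 0.7 kcal/mol from its barrier at ωB97M-V/def2-TZVP; with nothing added the two barriers lie 0.8 kcal/mol apart; this step is one of the 59 steps counted.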